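`C=[CH:1][N:3](O)[N:9]=[C:7](C)C`

Two bonds carry this rearrangement: N3-C1 breaks and C1-N9 forms. In the reactant `C=[CH:1][N:3](O)[N:9]=[C:7](C)C` the vinyl carbon C1 is attached to N3, the nitrogen that also bears the hydroxyl group, and N3 is joined to N9, which is drawn with a double bond to C7, the carbon with two methyl groups. In the product `[H]/[O+]=[N:3]/[N:9]([C-:7](C)C)[CH:1]=C` the vinyl group stands on N9. It has moved from one nitrogen to its direct neighbour. The drawn product also differs in its charges: a formal positive charge on the oxygen, now double-bonded to N3, and a formal negative charge on C7. In keeping with that drawing, C7-N9 drops to a single bond.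

The saddle point and the minima on both sides of it were optimised at B3LYP-D3(BJ)/def2-SVP; each of the other levels discussed is a single point on those structures. What this case can show is limited to one matter. How high is the barrier for the vinyl shift, and by how much does the number differ when the level is exchanged? What does the charge-separated product cost?

A convention comes before the energies: unless something else is named, an energy here is an electronic energy at B3LYP-D3(BJ)/def2-SVP in the gas phase, and a barrier is counted from the minimum at the reactant end of the path. For the barrier, keeping the structures of the saddle point and of the minima on both sides as B3LYP-D3(BJ)/def2-SVP gave them, the barrier in electronic energy above the minimum at the reactant end of the path in the gas phase is 65.5 kcal/mol at B3LYP-D3(BJ)/def2-SVP, 65.3 kcal/mol at B3LYP/def2-SVP, 66.7 kcal/mol at M06-2X/def2-TZVP and 67.3 kcal/mol at ωB97M-V/def2-TZVP.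

The reaction energies are a separate matter. The geometry's own level yields a reaction energy of 26.8 kcal/mol in electronic energy between the minima at the two ends of the path at B3LYP-D3(BJ)/def2-SVP in the gas phase. With the dispersion term left out, the calculation gives a reaction energy of 27.3 kcal/mol in electronic energy between the minima at the two ends of the path at B3LYP/def2-SVP//B3LYP-D3(BJ)/def2-SVP in the gas phase. The two single points with the triple-zeta basis set come next, with a reaction energy of 31.7 kcal/mol in electronic energy between the minima at the two ends of the path at M06-2X/def2-TZVP//B3LYP-D3(BJ)/def2-SVP in the gas phase. The fourth value is a reaction energy of 31.9 kcal/mol in electronic energy between the minima at the two ends of the path at ωB97M-V/def2-TZVP//B3LYP-D3(BJ)/def2-SVP in the gas phase.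

There remain the shifts of the barrier against the level of the geometry, taken in the same order of levels. Set against B3LYP-D3(BJ)/def2-SVP, B3LYP/def2-SVP//B3LYP-D3(BJ)/def2-SVP moves the barrier, counted from the minimum at the reactant end of the path, by 0.3 kcal/mol, which counts as about the same, both in electronic energy in the gas phase. Set against B3LYP-D3(BJ)/def2-SVP, M06-2X/def2-TZVP//B3LYP-D3(BJ)/def2-SVP raises the barrier, counted from the minimum at the reactant end of the path, by 1.1 kcal/mol, both in electronic energy in the gas phase. Set against B3LYP-D3(BJ)/def2-SVP, ωB97M-V/def2-TZVP//B3LYP-D3(BJ)/def2-SVP raises the barrier, counted from the minimum at the reactant end of the path, by 1.8 kcal/mol, both in electronic energy in the gas phase.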